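Two molecules meet here: `C[C:6](C)=[C:7]=O` and `C[Si](C)(C)[C:5]#[CH:3]`. In the first, C6 carries two methyl groups and is double-bonded to C7, and C7 carries the oxygen. In the second, C5 carries the trimethylsilyl group and C3 carries a hydrogen, with a triple bond between them. The two ends of the triple bond are different, and so are the two carbons offered by the other partner.

Which carbon can go to which? One way is the substituted carbon to carbonyl carbon path, in which C7-C5 forms and C6-C3 forms: `C[C:6](C)=[C:7]=O.C[Si](C)(C)[C:5]#[CH:3]>>C[Si](C)(C)[C:5]1=[CH:3][C:6](C)(C)[C:7]1=O`. The other way is the unsubstituted carbon to carbonyl carbon path, in which C7-C3 forms and C6-C5 forms: `C[C:6](C)=[C:7]=O.C[Si](C)(C)[C:5]#[CH:3]>>C[Si](C)(C)[C:5]1=[CH:3][C:7](=O)[C:6]1(C)C`. Each product is a four-membered ring with a ketone in it. In `CC1(C)C=C([Si](C)(C)C)C1=O` the silyl-bearing ring carbon stands next to the carbonyl carbon. In `CC1(C)C(=O)C=C1[Si](C)(C)C` it stands next to the carbon with the two methyl groups. The same atoms end up in each ring, and only the pairing differs.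

Which pairing should have the lower barrier? The forecaster pictured the carbon that reaches C7 as the nucleophile of the pair. It reasoned that the other alkyne carbon would carry positive character on its way to closing onto C6. The forecaster argued that the trimethylsilyl group would stabilize such charge on the carbon next to the one that bears it. That arrangement would place C5 on C7 and the charge on C3. The forecaster reasoned that the rival pairing would put the charge on C5 itself, which should gain little. It also thought that the two methyl groups on C6 would tolerate the hydrogen of C3 more readily than the trimethylsilyl group on C5. The forecaster expected that the substituted carbon to carbonyl carbon path would have the lower barrier. It also guessed a size for the gap between the two barriers.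

The level is ωB97M-V/def2-TZVP//B3LYP-D3(BJ)/def2-SVP in the gas phase and the energies are given in electronic energy, unless something else is named; a barrier is counted from the separated molecules. On the order of the two barriers, the blind forecast that the substituted carbon to carbonyl carbon path would have the lower barrier does not hold: the barrier in electronic energy above the separated molecules at ωB97M-V/def2-TZVP//B3LYP-D3(BJ)/def2-SVP in the gas phase on the unsubstituted carbon to carbonyl carbon path, 23.9 kcal/mol, is lower than that on the substituted carbon to carbonyl carbon path, 27.8 kcal/mol. The blind forecast of 3.0 kcal/mol for the gap by which the substituted carbon to carbonyl carbon path would lie below the other, both barriers taken in electronic energy above the separated molecules at ωB97M-V/def2-TZVP//B3LYP-D3(BJ)/def2-SVP in the gas phase, came out 6.9 kcal/mol too large.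

The unsubstituted carbon to carbonyl carbon path is favoured over the substituted carbon to carbonyl carbon path, of the paths computed, and the barrier in electronic energy above the separated molecules at ωB97M-V/def2-TZVP//B3LYP-D3(BJ)/def2-SVP in the gas phase of the substituted carbon to carbonyl carbon path lies 3.9 kcal/mol above that of the unsubstituted carbon to carbonyl carbon path. The method behind the geometries gives barriers of its own. The barrier in electronic energy above the separated molecules at B3LYP-D3(BJ)/def2-SVP in the gas phase on the substituted carbon to carbonyl carbon path, 20.8 kcal/mol, is higher than that on the unsubstituted carbon to carbonyl carbon path, 16.9 kcal/mol.

The products come next. The reaction energy in electronic energy between the separate, relaxed molecules of the two sides at ωB97M-V/def2-TZVP//B3LYP-D3(BJ)/def2-SVP in the gas phase on the unsubstituted carbon to carbonyl carbon path, -36.6 kcal/mol, and that on the substituted carbon to carbonyl carbon path, -36.9 kcal/mol, are about the same.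

How far have the new bonds come at each transition state? Bond orders are Wiberg bond orders in the IAO basis, at B3LYP-D3(BJ)/def2-SVP. C6-C3 stands at 25% of its change in bond order at the transition state of the substituted carbon to carbonyl carbon path, while C7-C5 stands at 64% of its change in bond order. At the transition state of the substituted carbon to carbonyl carbon path, C7-C5 is further along than C6-C3, and the transition state of the substituted carbon to carbonyl carbon path is central.

On the other side of the fork, C6-C5 stands at 16% of its change in bond order at the transition state of the unsubstituted carbon to carbonyl carbon path, while C7-C3 stands at 52% of its change in bond order. At the transition state of the unsubstituted carbon to carbonyl carbon path, C7-C3 is further along than C6-C5, and the transition state of the unsubstituted carbon to carbonyl carbon path is early.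

Taking the two forming bonds as a pair, the synchronicity at the transition state of the unsubstituted carbon to carbonyl carbon path, 0.47, is smaller than that at the transition state of the substituted carbon to carbonyl carbon path, 0.57. The mean share of their change in bond order that the two forming bonds have made at the transition state of the unsubstituted carbon to carbonyl carbon path, 34%, is smaller than that at the transition state of the substituted carbon to carbonyl carbon path, 45%.

Does the mean share of bond-order change at the transition state go along with the barrier here?

In this pair the lower barrier in electronic energy above the separated molecules at ωB97M-V/def2-TZVP//B3LYP-D3(BJ)/def2-SVP in the gas phase goes with the smaller mean share of their change in bond order that the two forming bonds have made at the transition state.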